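On seeing the structures, the forecaster thought of a carbon group moving from one end of a short chain to the other within a single molecule. The reactant is `O[CH:4](O)[CH2:1][C:2]1=[N+:7]([CH2-:5])C1`. It has a three-membered ring with a positively charged nitrogen N7, which carries the negatively charged methylene carbon C5. The ring carbon C2 bears a side chain: the methylene carbon C1 and then C4, the carbon with two hydroxyl groups. The product is `O[CH:4](O)[CH2:5][N:7]1C[C:2]1=[CH2:1]`, a molecule drawn with no formal charges. In it C4 is attached to C5, and C1 has become the outer end of a double bond to the ring. Read off the drawings, C4-C1 breaks, C4-C5 forms, C2-C1 rises to a double bond, and C2-N7 drops to a single bond.

The forecaster reasoned that the step should release a great deal of energy, since a charged ylide with a cationic small ring would become a neutral molecule. It reasoned that such a gain would push the transition state toward the reactant side. The forecaster pictured C4 travelling with some positive character, and it thought that the two hydroxyl groups would stabilise that character. To the forecaster this should make the migration easier than that of a plain alkyl carbon. It also argued that the unsubstituted carbanion C5 would be a strong nucleophile, and that the energy stored in the small ring would help too. The barrier was therefore expected to be easy to cross. At the saddle point the breaking bond was expected to be only moderately stretched, and the forming bond was expected to be still rather long.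

Now to the optimised geometries, starting with the bond that has to go. At the start the side chain shows a C4-C1 distance of 1.53 Å at the reactant end of the path. At the saddle point the calculation finds a C4-C1 distance of 2.24 Å at the transition state. On this breaking bond, the forecast of 2.10 Å for C4-C1 came out 0.14 Å too short, which counts as a hit.

The new bond comes next. The same structure has a C4-C5 distance of 2.43 Å, and the finished molecule ends with a C4-C5 distance of 1.53 Å at the product end of the path. The blind forecast of 2.35 Å for C4-C5 at the transition state came out 0.08 Å too short, which counts as a hit. The vibration that carries the molecule over the top has a single imaginary frequency of 540i cm-1, and the path has a single stage.

How far along is the exchange at that point? A word on the bookkeeping is needed here: the charges are IAO charges and the bond orders are of Wiberg's kind, in the IAO basis, at B3LYP-D3(BJ)/def2-SVP. The migrating carbon is tied to its old partner with a C4-C1 bond order of 0.41 at the transition state and to its new one with a C4-C5 bond order of 0.38. In terms of progress, C4-C1 has covered 58% of the way to its product bond order, while C4-C5 has covered 39% of the way to its product bond order. For the pair, the two forming and breaking bonds have made 48% of their change in bond order on average. As to where the saddle point lies on the path, the blind forecast that the transition state would be early does not hold: the transition state is central.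

The charges on the three carbons involved can be followed as well. The ylide carbon starts as C5 with a charge of -0.38 e at the reactant end of the path and is found as C5 with a charge of -0.27 e at the transition state. The migrating carbon goes from C4 with a charge of 0.29 e at the reactant end of the path to C4 with a charge of 0.17 e at the transition state. The carbon that is left behind goes from C1 with a charge of -0.27 e at the reactant end of the path to C1 with a charge of -0.30 e at the transition state.

What remains is the energy, and the convention has to be set out: unless something else is named, an energy here is an electronic energy at ωB97M-V/def2-TZVP on geometries from B3LYP-D3(BJ)/def2-SVP in the gas phase, and a barrier is counted from the minimum at the reactant end of the path. From end to end the computed path has a -32.4 kcal/mol reaction energy in electronic energy between the minima at the two ends of the path at ωB97M-V/def2-TZVP//B3LYP-D3(BJ)/def2-SVP in the gas phase. The climb to the saddle point is a barrier in electronic energy above the minimum at the reactant end of the path at ωB97M-V/def2-TZVP//B3LYP-D3(BJ)/def2-SVP in the gas phase that comes to 58.0 kcal/mol. Regarding that height, the blind forecast of 17.0 kcal/mol for the barrier in electronic energy above the minimum at the reactant end of the path at ωB97M-V/def2-TZVP//B3LYP-D3(BJ)/def2-SVP in the gas phase came out 41.0 kcal/mol too low.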